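Start with what is drawn: `CC[C:8](=[CH2:5])[CH2:3][N+:7](C)(C)[O-:1]>>CC[C:8]([CH2:5][O:1][N:7](C)C)=[CH2:3]`. On the left, N7 carries two methyl groups, a formal positive charge and O1, which bears a formal negative charge. The remaining bond of N7 goes to the methylene carbon C3. C3 is joined to C8, and C8 bears an ethyl group and a double bond to the methylene end C5. On the right, O1 is bonded to both C5 and N7, N7 keeps its two methyl groups, and neither atom carries a formal charge. Which bonds must change on the way across? C5-O1 forms and C3-N7 breaks, while C8-C3 rises to a double bond and C5-C8 drops to a single bond.

The step drawn here, read from left to right, is a [2,3]-Meisenheimer rearrangement of an allylic amine oxide.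

What could be argued from the structures alone? The forecaster reasoned that O1 should be a strong nucleophile. It reasoned that C3-N7 would loosen once O1 could reach C5. The forecaster judged that the ethyl group on C8 would lower the barrier slightly. The forecaster argued that the relief of charge would have to be set against the cost of partly breaking C3-N7 before C5-O1 was formed. The forecaster expected the step to release energy because the neutral product would have lost the charge separation and a strong carbon-oxygen single bond would replace a carbon-nitrogen bond.

So how high is the climb? Before a height can be quoted, its terms have to be named: unless something else is named, barriers are counted from the reactant at its lowest located minimum and given in electronic energy, in the gas phase, at ωB97M-V/def2-TZVP//B3LYP-D3(BJ)/def2-SVP. The calculation arrives at a barrier that comes to 25.3 kcal/mol above the reactant at its lowest located minimum, in electronic energy at ωB97M-V/def2-TZVP//B3LYP-D3(BJ)/def2-SVP in the gas phase. The blind forecast of 21.0 kcal/mol for the barrier in electronic energy above the reactant at its lowest located minimum at ωB97M-V/def2-TZVP//B3LYP-D3(BJ)/def2-SVP in the gas phase lies 4.3 kcal/mol under the calculated value.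

Where else could the count start? The path itself sets out from a minimum of its own, which yields a barrier that comes to 22.4 kcal/mol above the minimum at the reactant end of the path, in electronic energy at ωB97M-V/def2-TZVP//B3LYP-D3(BJ)/def2-SVP in the gas phase.

Next, what do other levels make of the same geometries? With the saddle point and the minima on both sides kept as optimised at B3LYP-D3(BJ)/def2-SVP, the barrier in electronic energy above the reactant at its lowest located minimum in the gas phase comes to 14.9 kcal/mol at B3LYP-D3(BJ)/def2-SVP, 16.0 kcal/mol at B3LYP/6-31G(d), 26.6 kcal/mol at M06-2X/6-311+G(d,p), 17.7 kcal/mol at PBE0-D3(BJ)/def2-SVP and 25.3 kcal/mol at ωB97M-V/def2-TZVP. How far does each stand from the level that supplied those geometries? In electronic energy in the gas phase, the change from B3LYP-D3(BJ)/def2-SVP to B3LYP/6-31G(d)//B3LYP-D3(BJ)/def2-SVP raises the barrier, counted from the reactant at its lowest located minimum, by 1.1 kcal/mol. Next, in electronic energy in the gas phase, the change from B3LYP-D3(BJ)/def2-SVP to PBE0-D3(BJ)/def2-SVP//B3LYP-D3(BJ)/def2-SVP raises the barrier, counted from the reactant at its lowest located minimum, by 2.8 kcal/mol. Then, in electronic energy in the gas phase, the change from B3LYP-D3(BJ)/def2-SVP to M06-2X/6-311+G(d,p)//B3LYP-D3(BJ)/def2-SVP raises the barrier, counted from the reactant at its lowest located minimum, by 11.7 kcal/mol.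

And where does the step lead?

The path has a reaction energy that comes to -14.2 kcal/mol between the minima at the two ends of the path, in electronic energy at ωB97M-V/def2-TZVP//B3LYP-D3(BJ)/def2-SVP in the gas phase. The step shows a reaction energy that comes to -17.7 kcal/mol between the minima at the two ends of the path, in electronic energy at B3LYP-D3(BJ)/def2-SVP in the gas phase. The step also has a reaction energy that comes to -11.3 kcal/mol between the reactant and the product, each at its lowest located minimum, in electronic energy at ωB97M-V/def2-TZVP//B3LYP-D3(BJ)/def2-SVP in the gas phase. The blind forecast of -27.0 kcal/mol for the reaction energy in electronic energy between the reactant and the product, each at its lowest located minimum at ωB97M-V/def2-TZVP//B3LYP-D3(BJ)/def2-SVP in the gas phase lies 15.7 kcal/mol under the calculated value.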